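Here is the step, read from left to right, with its reacting atoms labelled: `COC(=O)C[C:3]#[N+:7][S-:6].CS/[CH:8]=[CH:2]/C>>COC(=O)C[C:3]1=[N:7][S:6][C@@H:2](C)[C@@H:8]1SC`.

As drawn, from left to right, this step is a 1,3-dipolar cycloaddition of a nitrile sulfide to an alkene.

Let's begin with what sits at the reacting atoms, as you can read it from the drawing. The left side holds two molecules. In the nitrile sulfide, C3 carries a methylene group, and that methylene group carries a methyl ester group. N7 bears a formal positive charge and S6 a formal negative charge. In the alkene, C8 carries a methylthio group and C2 a methyl group, and these two groups are drawn trans across C8-C2.

What do you find on the right side? It is one neutral molecule with a five-membered ring. Which atoms make up that ring? They are C3, N7, S6, C2 and C8. Which bonds are new? C3-C8 forms and S6-C2 forms. You can now see the orientation as drawn: S6 is joined to the carbon with the methyl group, and C3 to the carbon with the methylthio group. And which bonds are gone? The drawing loses no link between two atoms, but C3-N7, a triple bond on the left, is a double bond on the right, and C8-C2 drops to a single bond. C2 and C8 are drawn as stereocentres in the product.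

The two reaction energies told here are taken between the separate, relaxed molecules of the two sides, as the product side's energy less the reactant side's; throughout this class two molecules become one; geometries, harmonic frequencies and energies are all computed at B3LYP-D3(BJ)/def2-SVP in the gas phase; each species counts as an ideal gas at 1 atm, 298.15 K. In electronic energy the reaction energy is -49.5 kcal/mol, in free energy -31.2 kcal/mol: this step's correction comes to +18.3 kcal/mol. The entropy term alone comes to +15.6 kcal/mol: the product is one molecule where two moved and turned freely, and that motion is now vibration; the rest of the correction, +2.7 kcal/mol, is zero-point energy and thermal enthalpy. Over 22,021 computed steps of every class in which two molecules become one (up to 28 non-hydrogen atoms), the median correction is +18.1 kcal/mol, four in five from +16.1 kcal/mol to +19.7 kcal/mol; a step of an unknown class can go by this: add 18.1 kcal/mol to its electronic reaction energy, give or take 2.0 kcal/mol. That count is mostly of cycloadditions, though, and a whole class of any kind can lie outside its margin, often at about 15 kcal/mol. In this class by itself 792 steps are counted: a median correction of +17.5 kcal/mol, with four in five from +16.2 kcal/mol to +18.8 kcal/mol; this step's own correction lies inside that range. The class's rule gives a further step's reaction energy in free energy as its electronic reaction energy plus 17.5 kcal/mol, give or take 1.3 kcal/mol, that range's farthest reach from its median; neither margin says how accurate a reaction energy is at this level: each measures the spread of the correction. On this step, by the count of molecules alone, -49.5 kcal/mol plus 18.1 kcal/mol gives -31.4 kcal/mol, 0.2 kcal/mol from the computed -31.2 kcal/mol: inside the count's margin of 2.0 kcal/mol. By the class's median, -49.5 kcal/mol plus 17.5 kcal/mol, the estimate for this step is -32.0 kcal/mol: a gap of 0.8 kcal/mol to the computed -31.2 kcal/mol, inside the class's margin of 1.3 kcal/mol; of the two the rule by the count of molecules lands nearer.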